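`C[Si:9](C)(C)[N:6](c1cccc([N+](=O)[O-])c1)[CH:2]=[O:3]`

Student: What exactly is meant by "the barrier" of this step, when several numbers can be quoted for one saddle point?

Tutor: Start with the drawing, before any energy. N6 carries three groups: the trimethylsilyl group through Si9, the formyl carbon C2, and an aromatic ring with a nitro group meta to N6. C2 bears one hydrogen and is doubly bonded to O3. So Si9 and O3 each stand one atom away from the N6-C2 link, at opposite ends of it. Here is the reaction as drawn: `C[Si:9](C)(C)[N:6](c1cccc([N+](=O)[O-])c1)[CH:2]=[O:3]>>C[Si:9](C)(C)[O:3]/[CH:2]=[N:6]/c1cccc([N+](=O)[O-])c1`. The step drawn here, read from left to right, is a 1,3-shift of a silyl group from nitrogen to oxygen. Reading the two sides, Si9-O3 forms and Si9-N6 breaks. N6-C2 rises to a double bond, and C2-O3 drops to a single bond.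

Three questions are open now. How high is the saddle point between these two structures? Which number belongs to each kind of energy? From which minimum does the count begin?

Energies are given in electronic energy at ωB97M-V/def2-TZVP//B3LYP-D3(BJ)/def2-SVP in the gas phase, unless something else is named, and a barrier is counted from the reactant at its lowest located minimum. For the bare saddle point, the calculation gives a barrier in electronic energy above the reactant at its lowest located minimum at ωB97M-V/def2-TZVP//B3LYP-D3(BJ)/def2-SVP in the gas phase that comes to 18.7 kcal/mol.

Now go up the ladder of energy kinds, one rung at a time. The next rung is zero-point energy, with a barrier in electronic energy with zero-point energy above the reactant at its lowest located minimum at ωB97M-V/def2-TZVP//B3LYP-D3(BJ)/def2-SVP in the gas phase that comes to 18.3 kcal/mol. Enthalpy brings a barrier in enthalpy above the reactant at its lowest located minimum at ωB97M-V/def2-TZVP//B3LYP-D3(BJ)/def2-SVP in the gas phase that comes to 17.9 kcal/mol. As a shift, going from electronic energy to enthalpy at B3LYP-D3(BJ)/def2-SVP in the gas phase moves the barrier, counted from the reactant at its lowest located minimum, by 0.8 kcal/mol, which counts as about the same.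

The top rung is the quantity that enters a rate expression: the difference between the transition state and the starting reactant, with the heat term and the entropy term both counted. Its harmonic form appears as a barrier in free energy (harmonic, 1 atm) above the reactant at its lowest located minimum at ωB97M-V/def2-TZVP//B3LYP-D3(BJ)/def2-SVP in the gas phase that comes to 18.8 kcal/mol. Seen as a shift, going from electronic energy to free energy (harmonic, 1 atm) at B3LYP-D3(BJ)/def2-SVP in the gas phase moves the barrier, counted from the reactant at its lowest located minimum, by 0.1 kcal/mol, which counts as about the same. Treating the low modes separately yields a barrier in free energy (low modes after Grimme, 1 atm) above the reactant at its lowest located minimum at ωB97M-V/def2-TZVP//B3LYP-D3(BJ)/def2-SVP in the gas phase that comes to 18.7 kcal/mol. The standard state is the last thing to vary, and the harmonic treatment there yields a barrier in free energy (harmonic, 1 M) above the reactant at its lowest located minimum at ωB97M-V/def2-TZVP//B3LYP-D3(BJ)/def2-SVP in the gas phase that comes to 18.8 kcal/mol. With the low modes treated separately, the same standard state yields a barrier in free energy (low modes after Grimme, 1 M) above the reactant at its lowest located minimum at ωB97M-V/def2-TZVP//B3LYP-D3(BJ)/def2-SVP in the gas phase that comes to 18.7 kcal/mol.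

Now the starting point of the count. Only one molecule reacts here, so there are no two partners to separate. The minimum at the reactant end of the path is a starting point of its own, and from it the step has a barrier in electronic energy above the minimum at the reactant end of the path at ωB97M-V/def2-TZVP//B3LYP-D3(BJ)/def2-SVP in the gas phase that comes to 18.7 kcal/mol.

Last, where does the step lead? The step has a 1.7 kcal/mol reaction energy in electronic energy between the minima at the two ends of the path at B3LYP-D3(BJ)/def2-SVP in the gas phase. It also has a -0.1 kcal/mol reaction energy in electronic energy between the minima at the two ends of the path at ωB97M-V/def2-TZVP//B3LYP-D3(BJ)/def2-SVP in the gas phase.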